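Look first at what sits on the reacting atoms of `C[Si](C)(C)/[CH:1]=[CH:4]/[O:2][CH2:5]/[CH:8]=[CH:9]/C`. C1 carries the trimethylsilyl group and is doubly bonded to C4, which is tied to O2. O2 is linked to the methylene carbon C5. C5 is bonded to C8, C8 is doubly bonded to C9, and C9 bears a methyl group. What has to happen to reach `C[Si](C)(C)[C@H:1]([C@H:9](C)[CH:8]=[CH2:5])[CH:4]=[O:2]`? C1-C9 forms and O2-C5 breaks. C4-O2 rises to a double bond and so does C5-C8, while C1-C4 drops to a single bond and C8-C9 drops to a single bond. At the transition state the reacting atoms form a ring of six atoms, and its shape is a boat.

How high would you put the climb from the drawings alone? The forecaster reasoned that the silyl group and the methyl group would both have to be accommodated at the end of the ring where the new bond is made. It thought that this would be worse in a boat than in a chair. The barrier was therefore expected to lie above that of an unsubstituted chair rearrangement of the same kind. For the reaction energy, the forecaster argued that trading a carbon-oxygen single bond and a carbon-carbon double bond for a carbon-oxygen double bond and a carbon-carbon single bond should pay off strongly. It thought that losing the contact between silicon and the alkene would temper the gain, and that ending with a terminal alkene would do the same.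

Now you need a convention: the level is ωB97M-V/def2-TZVP//B3LYP-D3(BJ)/def2-SVP in the gas phase and the energies are given in electronic energy, unless something else is named; a barrier is counted from the reactant at its lowest located minimum. For this saddle point the calculation gives a 39.1 kcal/mol barrier in electronic energy above the reactant at its lowest located minimum at ωB97M-V/def2-TZVP//B3LYP-D3(BJ)/def2-SVP in the gas phase. On the height of the climb, the blind forecast of 32.0 kcal/mol for the barrier in electronic energy above the reactant at its lowest located minimum at ωB97M-V/def2-TZVP//B3LYP-D3(BJ)/def2-SVP in the gas phase lies 7.1 kcal/mol under the calculated value. The blind forecast of -20.0 kcal/mol for the reaction energy in electronic energy between the separate, relaxed molecules of the two sides at ωB97M-V/def2-TZVP//B3LYP-D3(BJ)/def2-SVP in the gas phase lies 5.1 kcal/mol under the calculated value.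

Is that the only number you can call the barrier? Walk through the kinds of energy. With the vibrations in their ground state counted in, going from electronic energy to electronic energy with zero-point energy at B3LYP-D3(BJ)/def2-SVP in the gas phase lowers the barrier, counted from the reactant at its lowest located minimum, by 1.7 kcal/mol. Next, going from electronic energy to enthalpy at B3LYP-D3(BJ)/def2-SVP in the gas phase lowers the barrier, counted from the reactant at its lowest located minimum, by 2.1 kcal/mol. The free energy then comes out as a 38.9 kcal/mol barrier in free energy (harmonic, 1 atm) above the reactant at its lowest located minimum at ωB97M-V/def2-TZVP//B3LYP-D3(BJ)/def2-SVP in the gas phase. With the low modes treated after Grimme you find a 38.2 kcal/mol barrier in free energy (low modes after Grimme, 1 atm) above the reactant at its lowest located minimum at ωB97M-V/def2-TZVP//B3LYP-D3(BJ)/def2-SVP in the gas phase. The standard state of a free energy for dissolved species is a fixed reference concentration for every species, in place of a fixed reference pressure. Changing it here leaves you with a 38.2 kcal/mol barrier in free energy (low modes after Grimme, 1 M) above the reactant at its lowest located minimum at ωB97M-V/def2-TZVP//B3LYP-D3(BJ)/def2-SVP in the gas phase.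

And from where do you count? Starting at the other zero, the climb is a 39.1 kcal/mol barrier in electronic energy above the minimum at the reactant end of the path at ωB97M-V/def2-TZVP//B3LYP-D3(BJ)/def2-SVP in the gas phase.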